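How far does the barrier of this silicon step differ from one level of theory to the next?

Let us take it slowly and begin with the drawing: `C[Si:5]Br.C[SiH3:6]>>C[Si@@H:5](Br)[SiH2:6]C`. On the left, Si5 carries a methyl group and a bromine atom and has no other neighbour. Si6 carries a methyl group, two hydrogens and H6, four neighbours in all. On the right, Si5 still holds its methyl group and its bromine atom, and it now also holds Si6 and the former H6. Si6 keeps its methyl group and its two other hydrogens. Two bonds form, Si5-Si6 and Si5-H6, and one breaks, Si6-H6. So H6 passes from Si6 to Si5. The step drawn here, read from left to right, is an insertion of a silylene into the Si-H bond of a hydrosilane. The silylene in this step bears a hetero atom on its silicon.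

The saddle point of this step and the minima on both sides were optimised at B3LYP-D3(BJ)/def2-SVP. That is the geometry's own level, and each other level named here is a single point on those same geometries.

Now we can put the open questions. What does each change of level do to the barrier, and in which direction? How high is the barrier at each level? And what is the reaction energy at each of them?

One convention comes first: barriers are counted from the separated molecules; unless something else is named they are given in electronic energy, in the gas phase, at B3LYP-D3(BJ)/def2-SVP.

The shifts come next, one level at a time. Start with B3LYP/6-31G(d). In electronic energy in the gas phase, the change from B3LYP-D3(BJ)/def2-SVP to B3LYP/6-31G(d)//B3LYP-D3(BJ)/def2-SVP raises the barrier, counted from the separated molecules, by 6.1 kcal/mol. The second level is ωB97M-V/def2-TZVP. In electronic energy in the gas phase, the change from B3LYP-D3(BJ)/def2-SVP to ωB97M-V/def2-TZVP//B3LYP-D3(BJ)/def2-SVP moves the barrier, counted from the separated molecules, by 0.6 kcal/mol, which counts as about the same.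

Now for the barriers themselves, all belonging to this one saddle point. Keeping the structures of the saddle point and of the minima on both sides as B3LYP-D3(BJ)/def2-SVP gave them, the barrier in electronic energy above the separated molecules in the gas phase is 3.2 kcal/mol at B3LYP-D3(BJ)/def2-SVP, 9.3 kcal/mol at B3LYP/6-31G(d) and 2.6 kcal/mol at ωB97M-V/def2-TZVP.

The last question concerns the two ends of the step, the separated molecules on the left and `C[SiH2][Si@@H](C)Br` on the right. The calculation finds a reaction energy of -44.1 kcal/mol in electronic energy between the separate, relaxed molecules of the two sides at B3LYP-D3(BJ)/def2-SVP in the gas phase. Beside it stands a reaction energy of -39.0 kcal/mol in electronic energy between the separate, relaxed molecules of the two sides at B3LYP/6-31G(d)//B3LYP-D3(BJ)/def2-SVP in the gas phase. The third value is a reaction energy of -42.8 kcal/mol in electronic energy between the separate, relaxed molecules of the two sides at ωB97M-V/def2-TZVP//B3LYP-D3(BJ)/def2-SVP in the gas phase.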